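Which groups sit on the two atoms that take up the moving hydrogen and let it go? The step as drawn is `CC[S@@H+:5][Si-:4](c1cccnc1)c1cccnc1>>CC[S:5][SiH:4](c1cccnc1)c1cccnc1`.

As drawn, from left to right, this step is a shift of a hydrogen from sulfur to silicon in the Lewis adduct of a silylene with a single thiol molecule, the second half of the insertion into the S-H bond, computed in the gas phase.

What is bonded to S5 in the reactant? S5 has three partners: the methylene carbon of an ethyl group, H5 and Si4. The formal positive charge stands on S5.

And what is bonded to Si4? Si4 also has three partners: S5 and two pyridine rings, each attached through a ring carbon. The formal negative charge stands on Si4. Each ring has six atoms, one of them a nitrogen, and a single ring carbon lies between that nitrogen and the carbon attached to Si4. The two rings are alike as drawn.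

Which bonds change? H5 passes from S5 to Si4: S5-H5 breaks and Si4-H5 forms.

What does the product look like at these atoms? S5 now has two partners, the methylene carbon and Si4, and it bears no formal charge. Si4 has four partners, namely S5, the former H5 and the two ring carbons, and it bears no formal charge either. Reactant and product are isomers, and each is neutral overall.

A barrier is counted from the reactant at its lowest located minimum; no structure was relaxed in a solvent model: each such model acts on the gas-phase geometries as they are; the level is B3LYP-D3(BJ)/def2-SVP throughout, and the kind of energy is electronic.

This step's barrier is 14.9 kcal/mol in the gas phase and 18.6 kcal/mol in a conductor-like polarizable continuum model of acetonitrile; that makes a shift of +3.7 kcal/mol.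

Among the steps counted for the class, 141 in all, eight of ten shifts lie from +2.8 kcal/mol to +4.6 kcal/mol, around a median of +3.7 kcal/mol; this step, itself counted, lies within that span.

For a further step that belongs to this class, add 3.7 kcal/mol to the value in the gas phase, and the result estimates that step's barrier in the conductor-like model of acetonitrile; that estimate has a margin of 0.9 kcal/mol (so far does the span reach from its median); the margin takes up the spread of the shift: how near a continuum model comes to a real solvent is another matter.

Put to this step, the rule gives 14.9 kcal/mol plus 3.7 kcal/mol, or 18.6 kcal/mol: to the tenth the barrier computed in the conductor-like model of acetonitrile; with nothing added the gap would be 3.7 kcal/mol.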